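Start with what sits where. The nitrone `CC/[CH:2]=[N+:3](/C)[O-:7]` carries an ethyl group and one hydrogen on C2 and a methyl group on N3, with the formal positive charge on N3 and the formal negative charge on O7. The ethyl group and the methyl group on N3 are drawn trans across the double bond. The alkene `C/[CH:8]=[CH:1]/C` has one methyl group on C8 and one on C1, also drawn trans.

The reaction as drawn is `CC/[CH:2]=[N+:3](/C)[O-:7].C/[CH:8]=[CH:1]/C>>CC[C@H:2]1[N:3](C)[O:7][C@@H:1](C)[C@@H:8]1C`. Two bonds form: C2-C8 and O7-C1. C2-N3 drops to a single bond, and so does C8-C1. C2, N3, O7, C1 and C8 end up in one ring of five atoms.

Both paths make these same two bonds, and the two products keep the same configuration at C1 and C8. What tells the paths apart is the configuration at C2: path 1 ends in `CC[C@@H]1[C@@H](C)[C@H](C)ON1C` and path 2 ends in `CC[C@H]1[C@@H](C)[C@H](C)ON1C`. What does that one stereocentre do to the barrier?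

The forecaster argued that neither partner had a conjugating group to offer an attraction between them. It reasoned that the contact at the forming C2-C8 bond would decide the matter. The forecaster pictured the ethyl group on C2 and the methyl group on C8 as cis on path 2 and trans on path 1. The forecaster expected that the two groups would repel each other on path 2 and raise its barrier. The forecaster thought that the methyl group on N3 would play the same part on both paths. The forecaster reasoned that the C2-C8 bond would still be long at the transition state, and that this would soften the repulsion. The forecaster expected that path 1 would have the lower barrier, and it guessed a definite figure for the gap.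

Unless something else is named, barriers are counted from the separated molecules and given in electronic energy, in the gas phase, at ωB97M-V/def2-TZVP//B3LYP-D3(BJ)/def2-SVP.

Now the two barriers: the blind forecast that path 1 would have the lower barrier holds: the barrier in electronic energy above the separated molecules at ωB97M-V/def2-TZVP//B3LYP-D3(BJ)/def2-SVP in the gas phase on path 1, 16.5 kcal/mol, is lower than that on path 2, 19.7 kcal/mol. As for the size of the difference, the blind forecast of 2.0 kcal/mol for the gap by which path 1 would lie below the other, both barriers taken in electronic energy above the separated molecules at ωB97M-V/def2-TZVP//B3LYP-D3(BJ)/def2-SVP in the gas phase, came out 1.2 kcal/mol too small, which counts as a hit.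

Path 1 is favoured over path 2, of the paths computed, and the barrier in electronic energy above the separated molecules at ωB97M-V/def2-TZVP//B3LYP-D3(BJ)/def2-SVP in the gas phase of path 1 lies 3.2 kcal/mol below that of path 2.

What do the two transition states look like? On both paths the reacting atoms form a ring of five atoms there. Bond orders are Wiberg bond orders in the IAO basis, at B3LYP-D3(BJ)/def2-SVP. Path 1 shows lengths of 2.16 Å for C2-C8 and 2.15 Å for O7-C1 at the transition state of path 1. Path 2 shows lengths of 2.21 Å for C2-C8 and 2.14 Å for O7-C1 at the transition state of path 2. At the transition state of path 2, C2-C8 and O7-C1 are about equally far along. The transition state is early in both paths.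

Set side by side, C2-C8 at the transition state of path 1, 2.16 Å, is shorter than that bond at the transition state of path 2, 2.21 Å. The two paths are about the same in the O7-C1 distance, the share of its change in bond order that C2-C8 has made and the share of its change in bond order that O7-C1 has made, all at the transition state.

Looking at the products, the reaction energy in electronic energy between the separate, relaxed molecules of the two sides at ωB97M-V/def2-TZVP//B3LYP-D3(BJ)/def2-SVP in the gas phase on path 2, -32.8 kcal/mol, and that on path 1, -33.0 kcal/mol, are about the same.

Last comes the level used for the geometries: the barrier in electronic energy above the separated molecules at B3LYP-D3(BJ)/def2-SVP in the gas phase on path 2, 13.9 kcal/mol, is higher than that on path 1, 11.2 kcal/mol.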